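`C/N=C(\S)[C@]1(c2cc(Cl)c[c:2]([I:4])c2)CCCC[S@@+]1[O-].[Cu:1]<-1([O:3]C)<-[n]2ccc(cc2-c2cc(cc[n]21)C(C)(C)C)C(C)(C)C`

The organic partner is an aryl iodide: iodine I4 is bound to ring carbon C2 of a benzene ring. That ring also carries a chlorine and a six-membered cyclic sulfoxide, and the sulfoxide ring holds a thioimidic acid group with a methyl on its nitrogen. Here is the step, an aryl iodide meeting a bipyridine copper methoxide: `C/N=C(\S)[C@]1(c2cc(Cl)c[c:2]([I:4])c2)CCCC[S@@+]1[O-].[Cu:1]<-1([O:3]C)<-[n]2ccc(cc2-c2cc(cc[n]21)C(C)(C)C)C(C)(C)C>>[Cu:1]<-1([I:4])([O:3]C)(<-[n]2c(-c3cc(cc[n]31)C(C)(C)C)cc(cc2)C(C)(C)C)[c:2]1cc([C@@]2([S@@+](CCCC2)[O-])/C(=N/C)S)cc(Cl)c1`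

The change drawn is an oxidative addition of an aryl halide to a neutral copper complex. Now look at the metal. The ligands of Cu1 at the start include di-tert-butylbipyridine and methoxide. Oxygen O3 is the methoxide atom on Cu1, and both ring nitrogens of the bipyridine hold the metal as well. The energies and structures were computed with the neural network potential OrbMol v2. Next, find the atoms that move. In the drawing Cu1-C2 and Cu1-I4 form while C2-I4 breaks.

The drawing leaves a few things open. Where does the iodide partner sit before anything happens? At the start the aryl halide lies beside the complex and is not bound to Cu1, so the barrier holds its whole approach. Do the partners start as separate species or as one unit? At the start the two molecules make up a single complex. Which spin state carries the step? All three points were treated with paired spins, as a singlet.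

Now the shape at each point, starting with the bond that goes. Before the step C2-I4 is 2.09 Å, at the saddle point 2.37 Å, after the step 3.13 Å. Then follow the aryl carbon onto the metal. At the transition state Cu1-C2 is 2.04 Å, after the step 1.89 Å. The iodine ends up on copper too. Cu1-I4 moves from 2.61 Å at the transition state to 2.51 Å after the step. Next, read the angles at the metal. The angle C2-Cu1-I4 is 60° at the saddle point and 89° after the step. The angle O3-Cu1-C2 moves from 95° at the saddle to 88° after the step.

Last, the energies. OrbMol v2 was fitted to ωB97M-V/def2-TZVPD; a small network taught at this level on similar steps corrected the electronic energies. At the transition state Cu1-O3 is 1.91 Å, after the step 1.83 Å. Barriers are counted from the starting form, as gas-phase electronic energy, unless noted. The step has to clear a 21.2 kcal/mol barrier in electronic energy. Only one starting conformer and arrangement of the partners was followed. The step ends 9.0 kcal/mol above its start in electronic energy. That leaves 12.2 kcal/mol in electronic energy for the reverse step. The step also carries a free energy barrier of 21.9 kcal/mol at 298 K and one atmosphere (low modes treated after Grimme). In free energy at 298 K the end lies at 9.3 kcal/mol against the start. The thermal terms stem from the uncorrected potential. At the end of this step one nitrogen of the chelating ligand is held only loosely by copper.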